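Look first at what sits on the reacting atoms, reading straight off the drawings. The methyl member is `C/[N:6]=[C:5](C)/[C:3](N)=[CH:8]\C`, the amino member is `C/[N:6]=[C:5](N)/[C:3](N)=[CH:8]\C`. In both, N6 carries a methyl group and is doubly bonded to C5. C5 is singly bonded to C3, which carries an amino group, and C3 is doubly bonded to C8, which carries a methyl group and a hydrogen. What has to happen? C8-N6 forms, and a ring of four atoms results, as you see in `C[N:6]1[C:5](C)=[C:3](N)[CH:8]1C` and `C[N:6]1[C:5](N)=[C:3](N)[C@@H:8]1C`. In the same comparison of drawings C3-C8 drops to a single bond, C3-C5 rises to a double bond, and C5-N6 drops to a single bond.

Where is the one change? It is the group on C5: a methyl group in one reactant, an amino group in the other. C5 itself takes no new partner. It stands next to N6, one of the two atoms of the new bond, and it belongs to two of the bonds that change their order.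

What would you say with the drawings alone? The forecaster reasoned that an amino group on C5 would share its lone pair with the neighbouring carbon-nitrogen double bond and would stabilise the reactant. It expected this stabilisation to be given up at the transition state, where that double bond would be consumed and the conjugated system twisted. The forecaster thought that a methyl group could offer no such conjugation and would have less to give up. It also argued that the amino group would weaken the polar help between C8 and N6. In the forecaster's view the two amino groups on the new double bond of the product would add no compensating pull. The forecaster therefore expected the methyl member to have the lower barrier.

Before any energy, the convention: energies are given in electronic energy at B3LYP-D3/TZVP in the gas phase, unless something else is named, and a barrier is counted from the reactant as the data set optimised it on its own. The energies are the RGD1 data set's own, at B3LYP-D3/TZVP; the set assigned each saddle point to its reaction with a trained classifier and reports no path followed from any of them at a DFT level; bond orders and charges are ours, at B3LYP-D3(BJ)/def2-SVP on the data set's geometries. On which member comes out below: the blind forecast that the methyl member would have the lower barrier holds: the barrier in electronic energy at B3LYP-D3/TZVP in the gas phase (above the reactant as the data set optimised it on its own) for the methyl member, 47.1 kcal/mol, is lower than that for the amino member, 51.4 kcal/mol. From one member to the other, the barrier in electronic energy at B3LYP-D3/TZVP in the gas phase (above the reactant as the data set optimised it on its own) of the amino member lies 4.3 kcal/mol above that of the methyl member. As for the size of that gap, the blind forecast of 3.0 kcal/mol for the gap by which the methyl member would lie below the other, both barriers taken in electronic energy at B3LYP-D3/TZVP in the gas phase (above the reactant as the data set optimised it on its own), came out 1.3 kcal/mol too small, which counts as a hit.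

Now set the two saddle points side by side. On their position between the two sides, the transition state is central in both members. And the product side? There the reaction energy in electronic energy at B3LYP-D3/TZVP in the gas phase (between the molecules of the two sides, each as the data set optimised it on its own) for the amino member, 25.6 kcal/mol, is higher than that for the methyl member, 17.1 kcal/mol.

Next come the charges on the two atoms of the new bond, and you need to know what kind they are: the charges are IAO charges and the bond orders are of Wiberg's kind, in the IAO basis, at B3LYP-D3(BJ)/def2-SVP on the data set's geometries. The carbon partner has -0.02 e on C8 at the transition state of the methyl member and 0.00 e on C8 at the transition state of the amino member. The varied group stands next to N6. For that atom, the charge on N6 at the transition state of the amino member, -0.32 e, is more negative than that at the transition state of the methyl member, -0.28 e. Which charge on N6 goes with the lower barrier in this pair? In this pair the lower barrier in electronic energy at B3LYP-D3/TZVP in the gas phase goes with the less negative charge on N6 at the transition state.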